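Notes to self on the acyl-type shift in `C/N=[C:5](\O)[C:6]([OH:2])=[C:1](C)C`. Reading the groups off the drawing: C5 is the imidic carbon, double-bonded to a nitrogen that bears a methyl group, and it also carries a hydroxyl group. C5 is bonded to C6. C6 holds the hydroxyl oxygen O2 and is double-bonded to C1, and C1 carries two methyl groups. With labels the whole step is `C/N=[C:5](\O)[C:6]([OH:2])=[C:1](C)C>>[H]/[O+:2]=[C-:6]/[C:1](C)(C)/[C:5](O)=N/C`.

What has to happen follows from comparing the two sides. C5-C1 forms. C5-C6 breaks. The imidic carbon with its hydroxyl group and its nitrogen therefore moves from one alkene carbon to the neighbouring one. C1 ends up with four carbon substituents. C6 is left with two partners only, C1 and O2, and is drawn with a negative formal charge next to a positive one on O2. C6-C1 drops to a single bond, and C6-O2 rises to a double bond. At the saddle point the reacting atoms C5, C6 and C1 form a ring of three atoms.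

The saddle point and the minima on both sides were optimised at B3LYP-D3(BJ)/def2-SVP, and every other level is a single point on those geometries. Two questions for these notes. How high is the barrier for moving C5 across? How much does that number move when the level is changed?

Convention for what comes next: energies are given in electronic energy at B3LYP-D3(BJ)/def2-SVP in the gas phase, unless something else is named, and a barrier is counted from the minimum at the reactant end of the path.

At the geometry's own level the calculation gives a 72.7 kcal/mol barrier in electronic energy above the minimum at the reactant end of the path at B3LYP-D3(BJ)/def2-SVP in the gas phase. Leaving out the dispersion term, the calculation gives a 73.2 kcal/mol barrier in electronic energy above the minimum at the reactant end of the path at B3LYP/def2-SVP//B3LYP-D3(BJ)/def2-SVP in the gas phase. The next functional, with its own basis set, gives a 70.1 kcal/mol barrier in electronic energy above the minimum at the reactant end of the path at M06-2X/def2-TZVP//B3LYP-D3(BJ)/def2-SVP in the gas phase. The remaining functional gives a 69.2 kcal/mol barrier in electronic energy above the minimum at the reactant end of the path at ωB97M-V/def2-TZVP//B3LYP-D3(BJ)/def2-SVP in the gas phase.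

Now the reaction energies, same order. The calculation gives a reaction energy of 55.5 kcal/mol in electronic energy between the minima at the two ends of the path at B3LYP-D3(BJ)/def2-SVP in the gas phase. Next comes a reaction energy of 56.5 kcal/mol in electronic energy between the minima at the two ends of the path at B3LYP/def2-SVP//B3LYP-D3(BJ)/def2-SVP in the gas phase. Then the calculation gives a reaction energy of 50.8 kcal/mol in electronic energy between the minima at the two ends of the path at M06-2X/def2-TZVP//B3LYP-D3(BJ)/def2-SVP in the gas phase. The fourth value is a reaction energy of 47.9 kcal/mol in electronic energy between the minima at the two ends of the path at ωB97M-V/def2-TZVP//B3LYP-D3(BJ)/def2-SVP in the gas phase.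

Finally the shifts of the barrier against the geometry's own level. As for dispersion, at B3LYP-D3(BJ)/def2-SVP, in electronic energy, the D3(BJ) dispersion term moves the barrier, counted from the minimum at the reactant end of the path, by 0.5 kcal/mol, which counts as about the same. Going from B3LYP-D3(BJ)/def2-SVP to M06-2X/def2-TZVP//B3LYP-D3(BJ)/def2-SVP, in electronic energy in the gas phase, lowers the barrier, counted from the minimum at the reactant end of the path, by 2.6 kcal/mol. Going from B3LYP-D3(BJ)/def2-SVP to ωB97M-V/def2-TZVP//B3LYP-D3(BJ)/def2-SVP, in electronic energy in the gas phase, lowers the barrier, counted from the minimum at the reactant end of the path, by 3.5 kcal/mol.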